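`[CH:4]#[N+:6][CH2-:2].CCOC(=O)/[CH:1]=[CH:3]/C`

An ester group sits on C1 and a methyl group on C3 in the reaction as drawn: `[CH:4]#[N+:6][CH2-:2].CCOC(=O)/[CH:1]=[CH:3]/C>>CCOC(=O)[C@H:1]1[CH:4]=[N:6][CH2:2][C@@H:3]1C`.

As drawn, from left to right, this step is a 1,3-dipolar cycloaddition of a nitrile ylide to an alkene.

What sits at the other two reacting atoms? C4 and C2, the two ends of the ylide, carry hydrogens alone: one on C4, two on C2.

What are the molecules on the left? The ylide `[CH:4]#[N+:6][CH2-:2]` is a chain of C4, N6 and C2, with a triple bond between C4 and N6, a formal positive charge on N6 and a formal negative charge on C2. The alkene `CCOC(=O)/[CH:1]=[CH:3]/C` is an ethyl ester with its double bond between C1 and C3.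

What stands on the right? The product `CCOC(=O)[C@H:1]1[CH:4]=[N:6][CH2:2][C@@H:3]1C` is one molecule, a five-membered ring of four carbons and one nitrogen, and it carries no formal charge.

Which bonds are new? Two bonds form: C4-C1 at one end of the ylide and C2-C3 at the other.

And what is gone? No bond breaks. C1-C3 drops to a single bond, and the triple bond between C4 and N6 stands as a double bond in the ring. C1 and C3 are drawn as stereocentres on the right.

The level is B3LYP-D3(BJ)/def2-SVP in the gas phase, for geometries and harmonic frequencies too; the class is one in which two molecules become one; each reaction energy is the difference between the separate, relaxed molecules of the two sides: what the product side has, less what the reactant side has.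

For this step the calculation gives a reaction energy of -66.8 kcal/mol in electronic energy and of -60.5 kcal/mol with zero-point energy: its correction is +6.3 kcal/mol.

The correction is a change in zero-point energy, the energy that every vibration keeps even at absolute zero: two molecules end as one, so free motion has turned into further vibrations, and the product side holds more zero-point energy.

Across all classes, over 22,029 computed steps in which two molecules become one (none larger than 28 non-hydrogen atoms), the correction has a median of +4.5 kcal/mol, and four in five lie between +3.4 kcal/mol and +5.6 kcal/mol; for a similar step of a class not counted here: add 4.5 kcal/mol to its electronic reaction energy; margin 1.1 kcal/mol. That margin comes from the classes counted, most of them cycloadditions, and holds less often outside them.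

For the 262 steps counted in this class alone the correction has a median of +6.1 kcal/mol and spans +5.6 kcal/mol to +6.6 kcal/mol in four cases of five; this step lies inside that range.

Knowing the class sharpens the estimate: add 6.1 kcal/mol to the electronic reaction energy of a further step to reach the one with zero-point energy, margin 0.5 kcal/mol, as far as that range reaches from the median; a margin here is on the correction alone, not on the reaction energy's own accuracy.

Here the rule by the count of molecules yields -62.3 kcal/mol and the calculation -60.5 kcal/mol: a gap of 1.8 kcal/mol, outside that rule's margin of 1.1 kcal/mol.

By the class's rule the estimate is -66.8 kcal/mol plus 6.1 kcal/mol, or -60.7 kcal/mol: a gap of 0.2 kcal/mol to the computed -60.5 kcal/mol, inside that rule's margin of 0.5 kcal/mol; the nearer estimate is the class's.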